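`O=[S@@:4]1[CH2:7][CH:3]=[CH:1][CH2:8][O:2]1>>O=[S:4]=[O:2].[CH2:7]=[CH:3][CH:1]=[CH2:8]`

`COc1ccc([C:3]2=[CH:1][CH2:8][O:2][S@@:4](=O)[CH2:7]2)cc1>>COc1ccc([C:3]([CH:1]=[CH2:8])=[CH2:7])cc1.O=[S:4]=[O:2]`

Each of the two reactions drawn here, read from left to right, is a retro-hetero-Diels-Alder loss of sulfur dioxide from a sultine to a diene.

Both reactions share the same ring and the same bond changes. In the hydrogen member and in the 4-methoxyphenyl member alike, the starting material is a six-membered ring of four carbons, one sulfur and one oxygen: S4, C7, C3, C1, C8 and O2 run round the ring, with O2 joined back to S4. S4 also carries a second oxygen outside the ring, drawn with a double bond. C7 and C8 are the ring's two methylene carbons, and C3-C1 is its double bond. Two bonds break: C7-S4 and C8-O2. No bond forms between atoms that start apart. The remaining ring bonds change their drawn order: C7-C3, C1-C8 and O2-S4 each rise to a double bond, and C3-C1 drops to a single bond. The one group that differs stands on C3: a hydrogen in the hydrogen member and, in the 4-methoxyphenyl member, a benzene ring joined through the carbon opposite its methoxy group. C3 keeps the same neighbours throughout and sits right next to C7, an atom that loses its bond to S4. The products are sulfur dioxide, built from S4, O2 and the outer oxygen, and a four-carbon diene running C7, C3, C1, C8: plain butadiene from the hydrogen member, and the same diene with the aryl group on C3 from the 4-methoxyphenyl member.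

At 1.0 kcal/mol or less a gap counts as too close to call; no structure is optimised anew for either level: the geometries are those of B3LYP-D3(BJ)/def2-SVP; either member's barrier starts from the reactant at its lowest located minimum; the numbers compared are electronic energies in the gas phase. The members are compared by their exo transition states, and the endo ones are left out. The barriers at M06-2X/def2-TZVP are 27.4 kcal/mol for the hydrogen member and 25.3 kcal/mol for the 4-methoxyphenyl member: the two lie 2.1 kcal/mol apart, and the 4-methoxyphenyl member has the lower barrier. At ωB97M-V/def2-TZVP the barrier is 27.0 kcal/mol for the hydrogen member and 24.5 kcal/mol for the 4-methoxyphenyl member; the 4-methoxyphenyl member's is the lower by 2.5 kcal/mol. Set against M06-2X/def2-TZVP, ωB97M-V/def2-TZVP moves the hydrogen member's barrier by -0.4 kcal/mol and the 4-methoxyphenyl member's by -0.8 kcal/mol: the gap (the 4-methoxyphenyl member's barrier less the hydrogen member's) goes from -2.1 kcal/mol to -2.5 kcal/mol and so moves by 0.4 kcal/mol. Taking the counted pairs of the class together, 240 pairs of 221 reactions, 0.3 kcal/mol is the median size of a barrier's move and 0.2 kcal/mol that of a gap's; eight of ten gaps move by 0.5 kcal/mol or less; 110 of the pairs have a gap that is called at M06-2X/def2-TZVP: at ωB97M-V/def2-TZVP the order is kept in 98 of these, turned round in none and too close to call in 12; this pair is among those counted. With a further pair of the class in view, the gap at ωB97M-V/def2-TZVP is estimated as the gap at M06-2X/def2-TZVP, plus or minus 0.5 kcal/mol in eight cases of ten; against a gap's 0.2 kcal/mol, a barrier's own median move is 0.3 kcal/mol: more, but not twice as much; none of these numbers says how accurate either level is. This pair's own move of the gap, 0.4 kcal/mol, lies within the 0.5 kcal/mol of eight in ten; and the order stands: the lower barrier is the 4-methoxyphenyl member's at M06-2X/def2-TZVP and at ωB97M-V/def2-TZVP.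

How often such an estimate holds was counted on some computed cases of the class; for further cases it may hold less often.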